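`C[C:3]1=[CH:9][C@H:1]2[CH2:10][CH2:8][C@@H:11]1[C:7](C#N)=[C:6]2C`

Let us start at the board with what is simply drawn. C1 and C11 are the bridgeheads, and a two-carbon bridge, C10 and C8, joins them. Next to C11 stand C7, which carries the cyano group, and C3, which carries a methyl group. Next to C1 stand C6, with the second methyl group, and C9, which bears a hydrogen. The step we want to think through is `C[C:3]1=[CH:9][C@H:1]2[CH2:10][CH2:8][C@@H:11]1[C:7](C#N)=[C:6]2C>>C[c:3]1[cH:11][c:7](C#N)[c:6](C)[cH:1][cH:9]1.[CH2:8]=[CH2:10]`.

The step drawn here, read from left to right, is a retro-Diels-Alder loss of an alkene from a bicyclooctadiene to an arene.

We can read the bookkeeping straight from the drawing. C1-C10 and C11-C8 break. C1, C9, C3, C11, C7 and C6 end up in the ring of the arene `Cc1ccc(C)c(C#N)c1`, and C8 and C10 leave as the alkene `C=C`.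

What would we look for before any calculation? The forecaster reasoned that the new benzene ring would pay for the step, so that the products should lie below the reactant. The forecaster thought that the cyano group should polarize the diene portion and ease the barrier relative to the parent. It argued that the departing alkene would get no help from a substituent, and that this should keep the barrier from dropping too far.

Now we need a convention for the numbers: unless something else is named, barriers are counted from the reactant at its lowest located minimum and given in electronic energy, in the gas phase, at ωB97M-V/def2-TZVP//B3LYP-D3(BJ)/def2-SVP. For the climb to the saddle point, the calculation gives a barrier that comes to 37.8 kcal/mol above the reactant at its lowest located minimum, in electronic energy at ωB97M-V/def2-TZVP//B3LYP-D3(BJ)/def2-SVP in the gas phase. The blind forecast of 34.0 kcal/mol for the barrier in electronic energy above the reactant at its lowest located minimum at ωB97M-V/def2-TZVP//B3LYP-D3(BJ)/def2-SVP in the gas phase was 3.8 kcal/mol too low.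

Let us walk through the kinds of energy, beginning from that bare electronic value. Adding the zero-point term gives a barrier that comes to 34.8 kcal/mol above the reactant at its lowest located minimum, in electronic energy with zero-point energy at ωB97M-V/def2-TZVP//B3LYP-D3(BJ)/def2-SVP in the gas phase. In enthalpy we have a barrier that comes to 35.3 kcal/mol above the reactant at its lowest located minimum, in enthalpy at ωB97M-V/def2-TZVP//B3LYP-D3(BJ)/def2-SVP in the gas phase. Passing to free energy, we arrive at a barrier that comes to 34.3 kcal/mol above the reactant at its lowest located minimum, in free energy (harmonic, 1 atm) at ωB97M-V/def2-TZVP//B3LYP-D3(BJ)/def2-SVP in the gas phase.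

The treatment of low modes after Grimme places the entropy of each vibration between that of a harmonic oscillator and that of a free rotor, closer to the rotor the softer the vibration, while zero-point energy and enthalpy stay harmonic. With that treatment we get a barrier that comes to 34.4 kcal/mol above the reactant at its lowest located minimum, in free energy (low modes after Grimme, 1 atm) at ωB97M-V/def2-TZVP//B3LYP-D3(BJ)/def2-SVP in the gas phase. Changing the standard state, the harmonic treatment gives a barrier that comes to 34.3 kcal/mol above the reactant at its lowest located minimum, in free energy (harmonic, 1 M) at ωB97M-V/def2-TZVP//B3LYP-D3(BJ)/def2-SVP in the gas phase. The Grimme counterpart is a barrier that comes to 34.4 kcal/mol above the reactant at its lowest located minimum, in free energy (low modes after Grimme, 1 M) at ωB97M-V/def2-TZVP//B3LYP-D3(BJ)/def2-SVP in the gas phase.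

From where do we count? The reactant is one molecule, and we can also start from the minimum at the reactant end of the path, which gives a barrier that comes to 37.8 kcal/mol above the minimum at the reactant end of the path, in electronic energy at ωB97M-V/def2-TZVP//B3LYP-D3(BJ)/def2-SVP in the gas phase.

Where does the step lead? The products give a 6.6 kcal/mol reaction energy between the separate, relaxed molecules of the two sides, in electronic energy at ωB97M-V/def2-TZVP//B3LYP-D3(BJ)/def2-SVP in the gas phase. The blind forecast of -36.0 kcal/mol for the reaction energy in electronic energy between the separate, relaxed molecules of the two sides at ωB97M-V/def2-TZVP//B3LYP-D3(BJ)/def2-SVP in the gas phase was 42.6 kcal/mol too low. The path has a 4.0 kcal/mol reaction energy between the minima at the two ends of the path, in electronic energy at ωB97M-V/def2-TZVP//B3LYP-D3(BJ)/def2-SVP in the gas phase. We also find a 0.4 kcal/mol reaction energy between the minima at the two ends of the path, in electronic energy at B3LYP-D3(BJ)/def2-SVP in the gas phase.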